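`C[n:1]1[n:9][n:4][c:2](-c2ccc(C3CC3)o2)[n:3]1`

C2-N4 and N1-N9 are the two bonds that have to break in `C[n:1]1[n:9][n:4][c:2](-c2ccc(C3CC3)o2)[n:3]1>>C[N-:1][N+:3]#[C:2]c1ccc(C2CC2)o1.[N:9]#[N:4]`. The step drawn here, read from left to right, is a loss of dinitrogen from a 2,5-disubstituted tetrazole to a nitrile imine. The reactant `C[n:1]1[n:9][n:4][c:2](-c2ccc(C3CC3)o2)[n:3]1` is built from two linked rings and two substituents. Its tetrazole ring is a five-membered ring of four nitrogen atoms and one carbon atom. Read round the ring from the nitrogen that carries the methyl group, the atoms run N1, N9, N4, C2, N3 and back to N1. C2 is therefore bonded to N3 and N4 within the ring, and N1 is bonded to N3 and N9. The neighbours of the two breaking bonds can be read off this sequence. N9 and N4 carry no substituent, and neither does N3, which stands between C2 and N1. The methyl group sits on N1, at one end of the breaking N1-N9 bond. C2, at one end of the breaking C2-N4 bond, carries a furan ring through a carbon next to the furan oxygen. On the other side of that oxygen, the neighbouring furan carbon carries a cyclopropyl group. Neither substituent is touched by the bond changes of this step, and both stay in the larger product.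

The two breaks take the ring apart at two places. C2-N4 breaks at N4 and N1-N9 breaks at N9, so N9 and N4 remain bonded solely to each other. They leave as dinitrogen `[N:9]#[N:4]`, with N9-N4 drawn as a triple bond. The other three ring atoms stay joined as an open chain, in the order C2, N3, N1, and make up the nitrile imine `C[N-:1][N+:3]#[C:2]c1ccc(C2CC2)o1`. In that product C2-N3 is drawn as a triple bond and N3-N1 as a single bond. N3 bears a formal positive charge and N1, with its methyl group, a formal negative charge. C2 now has the furan ring and N3 as its two neighbours. No new bond appears between atoms that were apart in the reactant: every bond of the products already stands in `Cn1nnc(-c2ccc(C3CC3)o2)n1`.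

Counted from the minimum at the reactant end of the path, the energies are electronic, at B3LYP-D3(BJ)/def2-SVP in the gas phase; how far a bond has come is measured by the share made of its change in Wiberg bond order from end to end of the path. 43.2 kcal/mol up to the saddle point, +21.1 kcal/mol from end to end of the path. The saddle point in numbers: C2-N4 1.81 Å (bond order 0.54) and N1-N9 2.08 Å (bond order 0.38). There the two breaking bonds have come 66% of their way on the mean; in its class, 278 steps computed alike, the median is 68% and eight of ten lie between 67% and 71%: this step lies at the lower edge of that span, within a point of its end. Halved at the median of their reaction energies, +19.6 kcal/mol, these steps show a median of 68% at the saddle points of the less uphill half and of 68% in the other half: within a point of each other: in this class the two halves do not part; this step is of the more uphill half. Three classes computed alike, in the order of their median reaction energies, each with that median and with the median of how far the bonds have come at its saddle points: 168 steps of the kind a 1,3-dipolar cycloaddition of a nitrile ylide to an alkene: -61.8 kcal/mol, 23%; 30 steps of the kind a gas-phase four-centre addition of a single alcohol molecule across the carbonyl group of a ketene: -10.6 kcal/mol, 49%; this step's own class, 278 steps: +19.6 kcal/mol, 68%. Within 3 points of the median of this step's class: there lie eight of ten or more of its steps, and so much a next step of the class has to allow for. At the more reliable ωB97M-V/def2-TZVP the median reaction energy for the 1,3-dipolar cycloaddition of a nitrile ylide to an alkene would be about -70 kcal/mol in place of -61.8 kcal/mol.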